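Student: How high is the climb when this azide adds to this alkene, and where on the path does its top lie?

Tutor: Let us take it slowly and start at the reactant end, with the structures as drawn: `CC(C)[N:8]=[N+:7]=[N-:5].CC[C:4](C)=[CH2:2]>>CC[C@@:4]1(C)[N:5]=[N:7][N:8](C(C)C)[CH2:2]1`. On the left stands a chain of three nitrogens. N8 carries the isopropyl group, N7 in the middle bears the formal positive charge, and N5 at the outer end bears the formal negative charge. Beside it stands the alkene, whose double bond joins C2 and C4. C2 is a methylene end with two hydrogens, and C4 carries a methyl group and an ethyl group.

As drawn, from left to right, this step is a 1,3-dipolar cycloaddition of an azide to an alkene.

Now compare the two sides of the drawing. Two bonds form, N8-C2 and N5-C4. On the right they close a ring of five atoms, which runs C4, N5, N7, N8, C2 and back to C4. C2-C4 drops to a single bond. N8-N7 drops to a single bond as well. N8 keeps its isopropyl group, and C4 keeps its methyl and ethyl groups.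

The drawing tells us which atoms must be joined. It leaves open what the path looks like between its two ends: where the transition state lies, how high it stands, and how far the forming bonds have come there. Two conventions come in here, so that the numbers can be read. For all the energies, unless something else is named, barriers are counted from the complex of the two partners and given in electronic energy, in the gas phase, at B3LYP-D3(BJ)/def2-SVP. Likewise, charges are IAO charges and bond orders are Wiberg bond orders in the IAO basis.

Keep your eye on the pairs N8 with C2 and N5 with C4. 2% into the stretch of the path in which the bonds change, the electronic energy at B3LYP-D3(BJ)/def2-SVP in the gas phase stands at 10.5 kcal/mol above the complex of the two partners; N8-C2 is 2.52 Å long (bond order 0.06), N5-C4 is 2.63 Å long (0.05).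

So where does the transition state lie? The transition state comes at 43% of the stretch of the path in which the bonds change.

And how high does it stand? The calculation finds a 19.8 kcal/mol barrier at B3LYP-D3(BJ)/def2-SVP in the gas phase, in electronic energy, above the complex of the two partners. Beside it stands a 24.5 kcal/mol barrier at ωB97M-V/def2-TZVP//B3LYP-D3(BJ)/def2-SVP in the gas phase, in electronic energy, above the complex of the two partners.

Now, how far have the forming bonds come at that transition state? Early or late is judged here by the bond orders: on average the two forming bonds have come 34% of their way at the transition state (early under 40%, late over 60%), which makes it early; the place on the way, in per cent of the stretch, is a second measure. Along the path the bonds change in one stage.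

Go on along the path and stay with N8-C2 and N5-C4. 75% into the stretch of the path in which the bonds change, the electronic energy at B3LYP-D3(BJ)/def2-SVP in the gas phase stands at 6.9 kcal/mol above the complex of the two partners; N8-C2 is 1.82 Å long (bond order 0.74), N5-C4 is 1.82 Å long (0.73). The path goes on beyond the point at 75% of that stretch: the energy there is still 30.2 kcal/mol above the minimum at the product end of the path. The calculation gives a reaction energy of -23.3 kcal/mol at B3LYP-D3(BJ)/def2-SVP in the gas phase, in electronic energy, between the minima at the two ends of the path.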